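As drawn, few atoms of the substrate take part, and the step reads `c1(n[s+:3](nc1Nc1c([O-])c(C(=O)N(C)C)ccc1)[O-:5])N[C@@H](c1cc(C(C)C)co1)CC.[CH3:4][Cl:8]>>c1(occ(c1)C(C)C)[C@H](Nc1n[s+:3](nc1Nc1cccc(C(=O)N(C)C)c1[O-])[O:5][CH3:4])CC.[Cl-:8]`. O5 carries a formal negative charge and is bonded to S3, which carries a formal positive charge and stands in the ring between two nitrogen atoms. A second oxygen with a formal negative charge sits on the benzene ring, beside the carbon with the dimethylamide group, and nothing changes there in the step as drawn. C4 is the carbon of a methyl group, and Cl8 is its only neighbour apart from hydrogen. Between the two sides O5-C4 forms and C4-Cl8 breaks. The product side shows a methoxy group on S3 and a chloride ion. As drawn, the step is a halide displacement at carbon by an anion.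

How high does the saddle point between these two sides stand? In which kind of energy is that height quoted, and from which zero? In what follows, gas-phase electronic energy is meant, counted from the separated molecules, unless noted. The origin of both geometries and energies is a neural network potential, OrbMol v2. For this step the computation returns a barrier of 19.9 kcal/mol in electronic energy above the isolated molecules. One initial conformer lies behind the barrier.

The next kind of energy here is free energy, with the low modes treated after Grimme. In that treatment the entropy of each vibration lies between that of a harmonic oscillator and that of a free rotor, nearer the rotor the softer the vibration, while zero-point energy and enthalpy stay harmonic. The same saddle point then stands at a barrier of 32.4 kcal/mol in free energy (298 K, 1 atm, low modes treated after Grimme) above the separated molecules. On the scale of free energy, the barrier from the separate molecules lies 12.5 kcal/mol higher than in electronic energy.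

From where, then, is the barrier counted? Two molecules offer two zeros for one saddle point. The second zero gives a barrier of 31.7 kcal/mol in electronic energy above the complex of the two partners. The electronic barrier is 11.8 kcal/mol higher from the two partners' complex than from the separate molecules. In free energy, the same saddle point has a barrier of 32.6 kcal/mol in free energy above the two partners' complex. The potential imitates ωB97M-V/def2-TZVPD.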